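The thiophene ring, the methylene link to the secondary amine and the bridged bicyclic group on that nitrogen stay the same on both sides of the step. The change sits at the metal end of the molecule: `[CoH:5]<-1(<-[C-]#[O+])(<-[CH2:2]=[CH:4]1c1csc(c1)CN[C@H]1[C@H](C)[C@H]2C(C)([C@H](C2)C1)C)(<-[C-:1]#[O+])<-[P:6](C)(C)C>>[Co:5](<-[C-]#[O+])(<-[P:6](C)(C)C)(<-[C-:1]#[O+])[CH2:2][CH2:4]c1cc(sc1)CN[C@@H]1C[C@@H]2C(C)(C)[C@H]([C@H]1C)C2`. What happens here is a hydride shift from cobalt to the inner carbon of a bound alkene. At the start Co5 holds trimethylphosphine and two carbon monoxide ligands. The alkene has C2 as its terminal carbon and C4 as the carbon bearing the thiophene ring, and H5 is bonded to Co5. In the product, C2 is an alkyl carbon bonded to Co5, and C4 carries the former H5 and the thiophene ring. C4-H5 forms, and Co5-H5 and Co5-C4 pass into an agostic contact. A neural network potential named OrbMol v2 yielded the energies and geometries; OrbMol v2 imitates ωB97M-V/def2-TZVPD, and a small network trained at this level on similar steps corrected geometries and energies alike.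

The drawing leaves several matters open. Does H5 part from the metal entirely at the finish? Though it is not drawn, at the end H5 and C4 are still held by Co5, an agostic contact. How does the alkene lie against the bond from the metal to the hydrogen before the shift begins? At the start the alkene lies across the line from Co5 to H5, so its turn is part of the climb. Where does the phosphine stand relative to the moving hydrogen? On Co5, P6 starts opposite H5, and at the end it stands beside H5. Were other placings of the ligands on the metal examined? One arrangement of the ligands was computed. Which spin state does the complex occupy? All three points were computed as singlets. Could the thiophene sulfur or the amine nitrogen react instead? No other reactive group of the molecule was tested. What of the steps around this one? Just this one step of the cycle was computed.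

The shape of the step can now be followed, beginning with the metal side of the moving hydrogen. Co5-H5 passes from 1.46 Å at the outset to 1.50 Å at the top and to 1.73 Å at the finish. At the outset Co5-C4 is 2.07 Å, at the top 2.14 Å, at the finish 2.20 Å. The carbon side follows. C4-H5 runs from 1.61 Å at the top to 1.17 Å at the finish. The former alkene carbons come next. C4-C2 comes to 1.41 Å at the top, against 1.40 Å at the outset and 1.50 Å at the finish, and Co5-C2 is 2.05 Å at the top and 1.95 Å at the finish. Angles complete the picture: the angle C2-Co5-H5 is 88° at the top, and at the top the angle Co5-H5-C4 comes to 87°. The carbonyl carbon C1 stays bonded to the metal throughout. Co5-C1 goes from 1.77 Å at the outset to 1.78 Å at the top and to 1.75 Å at the finish.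

The scale is gas-phase electronic energy, from the first minimum. The path from the alkene hydride complex to the alkyl complex crosses a saddle point 12.3 kcal/mol above the start. The barrier belongs to a single starting conformer. The end lies 3.6 kcal/mol above the start, and the alkyl complex faces a return barrier of 8.7 kcal/mol. Electronic energies contain no zero-point energy, while a hydrogen moves in this step. The calculation did not choose which carbon ends on cobalt; the drawing set it.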